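In `COc1ccccc1[N:4]=[N+:9]=[N-:8].C[C:3]#[C:5]Br>>COc1ccccc1-[n:4]1[n:9][n:8][c:3](C)[c:5]1Br` the bonds that have to be made are N4-C5 and N8-C3, while N4-N9, N9-N8 and C5-C3 are kept, each at a reduced order. As drawn, from left to right, this step is a 1,3-dipolar cycloaddition of an azide to an alkyne.

The azide is `COc1ccccc1[N:4]=[N+:9]=[N-:8]`. Its chain of three nitrogens runs N4, N9, N8: N4 is bonded to a carbon of a benzene ring, N9 stands in the middle and carries the formal positive charge, and N8 is the terminal atom and carries the formal negative charge. On the benzene ring a methoxy group occupies the carbon next to the one that bears N4. The alkyne is `C[C:3]#[C:5]Br`. Its triple bond C5-C3 has a substituent at each end and a hydrogen on neither carbon: C3 bears a methyl group and C5 bears a bromine atom.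

Each end of the azide chain is joined to one end of the alkyne. N4-C5 forms between the aryl-bearing nitrogen and the bromine-bearing carbon. N8-C3 forms between the terminal nitrogen and the methyl-bearing carbon. N9 takes on no new partner and stays bonded to N4 and N8. Counting neighbours makes the change plain: N4 goes from two to three, with the ring carbon, N9 and C5; N8 goes from one to two, with N9 and C3; C3 goes from two to three, with the methyl carbon, C5 and N8; C5 goes from two to three, with the bromine atom, C3 and N4.

The product is `COc1ccccc1-[n:4]1[n:9][n:8][c:3](C)[c:5]1Br`. It holds a five-membered ring made of N4, N9, N8, C3 and C5, and it carries no formal charge. The aryl group remains on N4, the bromine atom on C5 and the methyl group on C3. The bromine atom therefore stands on the ring carbon beside the aryl-bearing nitrogen, and the methyl group on the ring carbon beside N8. The benzene ring, its methoxy group, the methyl group and the carbon-bromine bond are carried through as drawn in the reactants. Every atom of the two reactants reappears in the product, and both new bonds belong to the same step.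

Counted from the complex of the two partners, the energies are electronic, at B3LYP-D3(BJ)/def2-SVP in the gas phase; how far a bond has come is measured by the share made of its change in Wiberg bond order from end to end of the path. The barrier comes to 22.8 kcal/mol, the reaction energy to -63.3 kcal/mol. The saddle point has N4-C5 at 2.22 Å (bond order 0.25) and N8-C3 at 2.18 Å (bond order 0.29). At the saddle point the two forming bonds have come 21% of their way on the mean; its class, 145 steps computed alike, has a median of 22%, with eight of ten from 21% to 24%: this step lies at the lower edge of that span, within a point of its end. These steps split at their median reaction energy, -66.6 kcal/mol: the more downhill half has its saddle points at a median of 21%, the other half at 22%: within a point of each other: in this class the two halves do not part; this step is of the less downhill half. The 87 classes computed alike, cut in three by their median reaction energies: in the most downhill third (-107.9 kcal/mol to -31.5 kcal/mol) the classes' saddle points lie at a median of 27%, in the middle third at 39%, in the third at the uphill end (-9.5 kcal/mol to +39.7 kcal/mol) at 51%; this step's class, at -66.6 kcal/mol, is of the first third; for related steps textbooks know this direction, the more downhill the earlier the saddle point, as the Hammond postulate. On a next step of this step's class allow for 2 points to either side of the class's median: eight of ten or more of its steps lie within that.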